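Student: What happens, bond by bond, when `C[c:7]1[n:11][n:1][cH:8][n:5][n:9]1` meets `[CH2:2]=[C:4](C)C(C)=O`, and how high is the barrier?

Tutor: Let us start with the drawing and look at what sits on the atoms that will react. The first molecule is a six-membered ring of four nitrogens and two carbons. In that ring, C7 carries a methyl group and C8 carries only a hydrogen. N9 and N11 flank C7, while N1 and N5 flank C8. In the second molecule, C4 carries a methyl group and an acetyl group. C2 is a methylene end, joined to C4 by the double bond.

Now compare the product drawing. Two bonds form, C7-C4 and C8-C2, so C4 and C2 bridge the old ring. C4-C2 drops to a single bond. C7-N9, C7-N11, N5-C8 and N1-C8 each drop to a single bond, and N11-N1 and N9-N5 each rise to a double bond.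

From the structures alone one would expect an inverse-electron-demand Diels-Alder reaction with the tetrazine as the electron-poor azadiene. The forecaster reasoned that the methyl groups of the enone would push electron density toward C2. It thought that C8 with its lone hydrogen would be the better partner for C2. C8-C2 should therefore run ahead of C7-C4, and the forecaster expected the meeting of two methyl-bearing carbons to slow C7-C4. The forecaster expected a single stage with no hidden intermediate. The forecaster reasoned that a strongly exothermic cycloaddition should have an early transition state. It expected the reacting carbons to be still well separated there. The forecaster assumed that the forming quaternary centre would add to the barrier, and it guessed a figure on those grounds.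

In the calculation that follows, barriers are counted from the complex of the two partners; unless something else is named they are given in electronic energy, in the gas phase, at B3LYP-D3(BJ)/def2-SVP. Throughout, by bond order is meant the Wiberg bond order in the IAO basis, by charge the IAO charge.

Where on the path does the transition state lie? The transition state lies at 48% of the stretch of the path in which the bonds change. Look now at the two new carbon-carbon contacts at that point: at 48% of the stretch of the path in which the bonds change the electronic energy at B3LYP-D3(BJ)/def2-SVP in the gas phase is 18.4 kcal/mol above the complex of the two partners, with C7-C4 at 2.41 Å (bond order 0.25), C8-C2 at 1.95 Å (0.49). The climb comes out as an 18.4 kcal/mol barrier in electronic energy above the complex of the two partners at B3LYP-D3(BJ)/def2-SVP in the gas phase, and beside it stands a 21.1 kcal/mol barrier in electronic energy above the complex of the two partners at ωB97M-V/def2-TZVP//B3LYP-D3(BJ)/def2-SVP in the gas phase. The blind forecast of 20.0 kcal/mol for the barrier in electronic energy above the complex of the two partners at B3LYP-D3(BJ)/def2-SVP in the gas phase lies 1.6 kcal/mol over the calculated value and counts as a hit. On the place of the saddle point, the blind forecast that the transition state would be early holds: judged by how far the bond changes have come, the transition state is early.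

Do the two new bonds change together or one after the other? C8-C2 is half changed at 47% of the stretch of the path in which the bonds change, and C7-C4 is half changed at 66% of that stretch. The blind forecast that C8-C2 would change before C7-C4 along the path holds: along the path C7-C4 lags behind C8-C2. As for the form of the whole path, the forecast that the path would run in one stage holds: the path has a single stage.

Finally, go to the product end of the stretch and read the same two carbon-carbon contacts once more. At 98% of the stretch of the path in which the bonds change the electronic energy at B3LYP-D3(BJ)/def2-SVP in the gas phase is 1.1 kcal/mol below the complex of the two partners, with C7-C4 at 1.77 Å (bond order 0.79), C8-C2 at 1.56 Å (0.93).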